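Which groups sit on or next to the reacting atoms? In `C1C[C:8](=[CH2:3])[C:4]1=[CH2:2].CC(=O)OC[CH:7]=[O:6]>>CC(=O)OC[C@@H:7]1[CH2:2][C:4]2=[C:8](CC2)[CH2:3][O:6]1` the diene `[CH2:2]=[C:4]1CC[C:8]1=[CH2:3]` brings two methylene ends, C2 and C3, attached to C4 and C8 of a four-membered ring. The aldehyde `CC(=O)OC[CH:7]=[O:6]` brings C7 and O6, and its acetoxymethyl group sits on C7. In the second member the aldehyde is `CCC[CH:7]=[O:6]`, with a propyl group on C7. That group is the one change, and it stands on an atom that gains a bond. C2-C7 forms, and C3-O6 forms in the same step. As drawn, C2-C4 drops to a single bond, C8-C3 drops to a single bond, C7-O6 drops to a single bond, and C4-C8 rises to a double bond.

What should the change on C7 do? The forecaster reasoned that the reaction would be driven from the diene side and that the barrier would depend on how electrophilic C7 would be. A propyl chain was thought to push electron density toward the carbonyl and leave C7 less electrophilic. The forecaster argued that the ester oxygen of the acetoxymethyl group would pull density inductively and make the carbonyl more reactive toward the diene. It expected the acetoxymethyl member to have the lower barrier, and it guessed by how much.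

Here the level is ωB97M-V/def2-TZVP//B3LYP-D3(BJ)/def2-SVP in the gas phase, energies are told in electronic energy and a barrier is measured from the separated molecules, save where something else is named. On the direction of the effect, the blind forecast that the acetoxymethyl member would have the lower barrier holds: the barrier in electronic energy above the separated molecules at ωB97M-V/def2-TZVP//B3LYP-D3(BJ)/def2-SVP in the gas phase for the propyl member, 26.7 kcal/mol, is higher than that for the acetoxymethyl member, 23.5 kcal/mol. The blind forecast of 2.5 kcal/mol for the gap by which the acetoxymethyl member would lie below the other, both barriers taken in electronic energy above the separated molecules at ωB97M-V/def2-TZVP//B3LYP-D3(BJ)/def2-SVP in the gas phase, came out 0.7 kcal/mol too small, which counts as a hit. Set member against member, the barrier in electronic energy above the separated molecules at ωB97M-V/def2-TZVP//B3LYP-D3(BJ)/def2-SVP in the gas phase of the propyl member lies 3.2 kcal/mol above that of the acetoxymethyl member.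

What do the two transition states look like? By bond order is meant the Wiberg bond order in the IAO basis, at B3LYP-D3(BJ)/def2-SVP. The varied group stands on C7. The bond to ask about next is C2-C7, beside C3-O6. How far along is each in the acetoxymethyl member? At the transition state of the acetoxymethyl member, C2-C7 is further along than C3-O6. And in the propyl member? At the transition state of the propyl member, C3-O6 is less advanced than C2-C7. What about the extent of bond change and its evenness? The two members are about the same in the mean share of their change in bond order that the two forming bonds have made, the share of its change in bond order that C2-C7 has made, the share of its change in bond order that C3-O6 has made and the synchronicity, all at the transition state. Where on the path do the two saddle points stand? The transition state is central in both members.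

Where does the step end? The reaction energy in electronic energy between the separate, relaxed molecules of the two sides at ωB97M-V/def2-TZVP//B3LYP-D3(BJ)/def2-SVP in the gas phase for the acetoxymethyl member, -24.2 kcal/mol, is lower than that for the propyl member, -23.0 kcal/mol. One more thing has to be known: what do the barriers look like at the level used for the geometries? The barrier in electronic energy above the separated molecules at B3LYP-D3(BJ)/def2-SVP in the gas phase for the acetoxymethyl member, 16.9 kcal/mol, is lower than that for the propyl member, 21.7 kcal/mol.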